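Let me look at what is drawn. The azide is `Fc1c(F)c(F)c([N:8]=[N+:6]=[N-:4])c(F)c1F`. N8 carries the pentafluorophenyl ring with its five fluorines. N6 sits in the middle with a formal positive charge, and N4 sits at the end with a formal negative charge and no substituent. The partner is `C[Se][CH:7]=[CH2:5]`. C7 carries the methylselanyl group and one hydrogen. C5 is a methylene end.

Each molecule brings two reacting ends, and I see two ways to pair them. One pairing is the substituted carbon at substituted nitrogen path, drawn as `Fc1c(F)c(F)c([N:8]=[N+:6]=[N-:4])c(F)c1F.C[Se][CH:7]=[CH2:5]>>C[Se][C@@H:7]1[N:8](c2c(F)c(F)c(F)c(F)c2F)[N:6]=[N:4][CH2:5]1`. Here N8-C7 forms and N4-C5 forms. The selenium-bearing carbon ends up bonded to the nitrogen with the aryl ring, in `C[Se][C@@H:7]1[N:8](c2c(F)c(F)c(F)c(F)c2F)[N:6]=[N:4][CH2:5]1`. The other pairing is the substituted carbon at terminal nitrogen path, drawn as `Fc1c(F)c(F)c([N:8]=[N+:6]=[N-:4])c(F)c1F.C[Se][CH:7]=[CH2:5]>>C[Se][C@H:7]1[N:4]=[N:6][N:8](c2c(F)c(F)c(F)c(F)c2F)[CH2:5]1`. Here N8-C5 forms and N4-C7 forms. The selenium-bearing carbon now ends up bonded to N4, in `C[Se][C@H:7]1[N:4]=[N:6][N:8](c2c(F)c(F)c(F)c(F)c2F)[CH2:5]1`. Each product is a five-membered ring of three nitrogens and two carbons. In each, C7-C5 drops to a single bond and N8-N6 drops to a single bond.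

I write down what is open. How high is each barrier? Which pairing has the lower one? How far have the new bonds come at each transition state? What charge does N8 carry there?

I start with the saddle points. In the optimised structures of both transition states, the reacting atoms form a ring of five atoms. Before I speak of bond progress, I fix my terms: by bond order is meant the Wiberg bond order in the IAO basis, by charge the IAO charge, at B3LYP-D3(BJ)/def2-SVP. What stage has each path reached at its saddle point? Here the transition state is early in both paths. What do the two saddle points share? In the calculation, the two paths are about the same in the mean share of their change in bond order that the two forming bonds have made and the charge on N4, all at the transition state.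

That part is settled, and I move to what differs. How evenly do the two new bonds advance? I find that the synchronicity at the transition state of the substituted carbon at substituted nitrogen path, 0.76, is smaller than that at the transition state of the substituted carbon at terminal nitrogen path, 0.99. Which new bond has come further on the selenium-to-aryl-nitrogen pairing? The answer is plain: at the transition state of the substituted carbon at substituted nitrogen path, N4-C5 is further along than N8-C7.

Now the heights, and I fix the ground for them: the level is ωB97M-V/def2-TZVP//B3LYP-D3(BJ)/def2-SVP in the gas phase, the energies are given in electronic energy and a barrier is counted from the separated molecules, unless something else is named. How high is each barrier? In the calculation, going from the substituted carbon at substituted nitrogen path to the substituted carbon at terminal nitrogen path raises the barrier in electronic energy above the separated molecules at ωB97M-V/def2-TZVP//B3LYP-D3(BJ)/def2-SVP in the gas phase by 2.9 kcal/mol, from 16.3 kcal/mol to 19.2 kcal/mol. I write the result down: the substituted carbon at substituted nitrogen path is favoured over the substituted carbon at terminal nitrogen path, of the paths computed. A second pair of barriers comes from the geometry calculations: the barrier in electronic energy above the separated molecules at B3LYP-D3(BJ)/def2-SVP in the gas phase on the substituted carbon at terminal nitrogen path, 13.1 kcal/mol, is higher than that on the substituted carbon at substituted nitrogen path, 8.6 kcal/mol.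

Next I take the two ring products. For these, the reaction energy in electronic energy between the separate, relaxed molecules of the two sides at ωB97M-V/def2-TZVP//B3LYP-D3(BJ)/def2-SVP in the gas phase on the substituted carbon at terminal nitrogen path, -30.6 kcal/mol, is higher than that on the substituted carbon at substituted nitrogen path, -32.8 kcal/mol.

One question remains, on the atom that carries the aryl ring. At the two saddle points, the charge on N8 at the transition state of the substituted carbon at substituted nitrogen path, -0.21 e, is more negative than that at the transition state of the substituted carbon at terminal nitrogen path, -0.17 e. Does the charge on N8 at the transition state go along with the barrier?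

In this pair the lower barrier in electronic energy above the separated molecules at ωB97M-V/def2-TZVP//B3LYP-D3(BJ)/def2-SVP in the gas phase goes with the more negative charge on N8 at the transition state.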